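Reading the groups at the reacting atoms off the drawing: `C/[CH:3]=[CH:1]/[CH2:7][Se@:5](C)=[O:6]>>C[C@@H:3]([CH:1]=[CH2:7])[O:6][Se:5]C`. As drawn, from left to right, this step is a [2,3]-sigmatropic rearrangement of an allylic sulfoxide or selenoxide (the Mislow-Evans type).

C3 is the outer alkene carbon. It carries a methyl group and one hydrogen, and it is double-bonded to C1. C1 carries one hydrogen and links the alkene to C7, a methylene carbon. That methylene is the one carbon between the alkene and selenium. The alkene is drawn trans: the methyl group on C3 and C7 on C1 lie on opposite sides. Se5 bears three groups as drawn: C7, a methyl group, and O6, the oxygen drawn double-bonded to it. The drawing also gives Se5 a defined configuration, so keep that in mind when reading the stereo marks. The reactant is an allylic selenoxide with a methyl group at the outer end of the allyl chain and a second methyl group on selenium. O6 and C3 are linked through Se5, C7 and C1, four bonds apart as drawn.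

Now the changes, by label. C3-O6 forms. C7-Se5 breaks. C1-C7 rises to a double bond, C3-C1 drops to a single bond, and Se5-O6 drops to a single bond. So one bond forms, one breaks, and three change order. At the saddle point, the reacting atoms C3, C1, C7, Se5 and O6 form a ring of five atoms.

New in the product: C3 now bears the methyl group, its hydrogen, O6 and C1, and it is drawn as a stereocentre. C1 and C7 make up a terminal vinyl group on C3. Se5 now bears the methyl group and O6, each by a single bond.

Gas phase, electronic energies, barriers from the reactant at its lowest located minimum; the geometries come from B3LYP-D3(BJ)/def2-SVP. This step's barrier reads 8.6 kcal/mol at B3LYP-D3(BJ)/def2-SVP and 10.9 kcal/mol at B3LYP-D3(BJ)/def2-TZVP, a move by +2.3 kcal/mol. Among the 114 steps of its class computed alike the median move is +5.9 kcal/mol; between +2.4 kcal/mol and +7.3 kcal/mol lie eight of ten: this step lies under the lower end of that span. The barrier at B3LYP-D3(BJ)/def2-SVP with the class's median added came within 3.5 kcal/mol of the barrier at B3LYP-D3(BJ)/def2-TZVP in eight of ten or more of these steps: allow for as much on a next step of the class. This step's own sum, 14.5 kcal/mol, misses its barrier at B3LYP-D3(BJ)/def2-TZVP by 3.6 kcal/mol: more than the allowance; without the median added the miss is 2.3 kcal/mol; this step is one of the 114 steps counted.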